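`CC(C)C/[C:7](=[CH:5]/[C:8](C)=[O:9])[CH3:6]`

Let's begin with the left side of the board. C7 carries the methyl carbon C6 and a branched alkyl chain, and it is double-bonded to C5. C5 bears one hydrogen and links C7 to C8. C8 carries a second methyl group and the carbonyl oxygen O9.

Here is the whole change as drawn: `CC(C)C/[C:7](=[CH:5]/[C:8](C)=[O:9])[CH3:6]>>CC(C)C[C:7](/[CH:5]=[C:8](/C)[OH:9])=[CH2:6]`.

The step drawn here, read from left to right, is a [1,5] sigmatropic shift of hydrogen from a methyl group, cis to the carbonyl group, to the oxygen of an enone or enal, giving a dienol.

Reading across the arrow, H6-C6 breaks and H6-O9 forms. C6-C7 rises to a double bond, and so does C5-C8. C7-C5 drops to a single bond, and C8-O9 drops to a single bond.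

There is one saddle point between these two structures, and we can quote its barrier in several ways. Which number do we write on the board? How far do the kinds of energy spread it, and how far do the levels and the medium?

We need our convention before any energy: the level is ωB97M-V/def2-TZVP//B3LYP-D3(BJ)/def2-SVP in the gas phase, the energies are given in electronic energy and a barrier is counted from the reactant at its lowest located minimum, unless something else is named. The calculation starts us off with a 30.1 kcal/mol barrier at ωB97M-V/def2-TZVP//B3LYP-D3(BJ)/def2-SVP in the gas phase, in electronic energy, above the reactant at its lowest located minimum.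

Now we go through the kinds of energy. Zero-point energy brings us to a 27.5 kcal/mol barrier at ωB97M-V/def2-TZVP//B3LYP-D3(BJ)/def2-SVP in the gas phase, in electronic energy with zero-point energy, above the reactant at its lowest located minimum. Enthalpy comes next, with a 26.7 kcal/mol barrier at ωB97M-V/def2-TZVP//B3LYP-D3(BJ)/def2-SVP in the gas phase, in enthalpy, above the reactant at its lowest located minimum. The harmonic free energy gives a 28.8 kcal/mol barrier at ωB97M-V/def2-TZVP//B3LYP-D3(BJ)/def2-SVP in the gas phase, in free energy (harmonic, 1 atm), above the reactant at its lowest located minimum.

The standard state of a dissolved species is a fixed reference concentration, where that of a gas is a fixed reference pressure.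

On the concentration reference we write a 28.8 kcal/mol barrier at ωB97M-V/def2-TZVP//B3LYP-D3(BJ)/def2-SVP in the gas phase, in free energy (harmonic, 1 M), above the reactant at its lowest located minimum. With the low modes treated after Grimme, we have a 28.3 kcal/mol barrier at ωB97M-V/def2-TZVP//B3LYP-D3(BJ)/def2-SVP in the gas phase, in free energy (low modes after Grimme, 1 atm), above the reactant at its lowest located minimum. The concentration reference then gives a 28.3 kcal/mol barrier at ωB97M-V/def2-TZVP//B3LYP-D3(BJ)/def2-SVP in the gas phase, in free energy (low modes after Grimme, 1 M), above the reactant at its lowest located minimum.

Next we keep the geometries and change the level. On the geometries optimised at B3LYP-D3(BJ)/def2-SVP, the saddle point's and those of the minima on both sides, the barrier in electronic energy above the reactant at its lowest located minimum in the gas phase comes to 27.5 kcal/mol at B3LYP-D3(BJ)/def2-SVP, 31.3 kcal/mol at B3LYP/6-31G(d), 28.5 kcal/mol at B3LYP-D3(BJ)/def2-TZVP, 30.5 kcal/mol at ωB97X-D/def2-TZVP and 30.1 kcal/mol at ωB97M-V/def2-TZVP.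

Two of these entries also go on the board as shifts. For the first, set against B3LYP-D3(BJ)/def2-SVP, B3LYP/6-31G(d)//B3LYP-D3(BJ)/def2-SVP raises the barrier, counted from the reactant at its lowest located minimum, by 3.8 kcal/mol; both barriers are in electronic energy in the gas phase. For the second, set against B3LYP-D3(BJ)/def2-SVP, ωB97X-D/def2-TZVP//B3LYP-D3(BJ)/def2-SVP raises the barrier, counted from the reactant at its lowest located minimum, by 3.0 kcal/mol; both barriers are in electronic energy in the gas phase.

The medium comes last, with two solvents and two continuum models for each. At B3LYP-D3(BJ)/def2-SVP, in electronic energy, a conductor-like polarizable continuum model of acetonitrile in place of the gas phase raises the barrier, counted from the reactant at its lowest located minimum, by 1.4 kcal/mol. With the other model of that solvent, at B3LYP-D3(BJ)/def2-SVP, in electronic energy, the SMD (solvation model based on density) continuum model of acetonitrile in place of the gas phase raises the barrier, counted from the reactant at its lowest located minimum, by 1.1 kcal/mol.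

Turning to the second solvent, at B3LYP-D3(BJ)/def2-SVP, in electronic energy, a conductor-like polarizable continuum model of toluene in place of the gas phase moves the barrier, counted from the reactant at its lowest located minimum, by 0.7 kcal/mol: the two values count as about the same. Alongside it, at B3LYP-D3(BJ)/def2-SVP, in electronic energy, the SMD (solvation model based on density) continuum model of toluene in place of the gas phase moves the barrier, counted from the reactant at its lowest located minimum, by 0.6 kcal/mol: the two values count as about the same.

Where does the step lead us?

The step has a reaction energy of 12.5 kcal/mol at B3LYP-D3(BJ)/def2-SVP in the gas phase, in electronic energy, between the minima at the two ends of the path.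

It also has a reaction energy of 11.7 kcal/mol at ωB97M-V/def2-TZVP//B3LYP-D3(BJ)/def2-SVP in the gas phase, in electronic energy, between the minima at the two ends of the path.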